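The forecaster thought the left-hand molecule a reactive, high-energy dipole. The drawing behind that thought is `CC[C:4]#[N+:3][N-:5]C.CCOC(=O)[C:7]#[CH:1]>>CCOC(=O)[c:7]1[c:4](CC)[n:3][n:5](C)[cH:1]1`. As drawn, from left to right, this step is a 1,3-dipolar cycloaddition of a nitrile imine to an alkyne. Partner A is `CC[C:4]#[N+:3][N-:5]C`, which bears N3, C4 and N5, and partner B is `[CH:1]#[C:7]C(=O)OCC`, which bears C1 and C7.

What can be read off the drawing alone? N3 stands in the middle of partner A, with C4 at one end bearing the ethyl group and N5 at the other end bearing the methyl group. Partner B holds a triple bond between C1 and C7, and C7 bears the ester group. C4-C7 forms and N5-C1 forms, so the two molecules join into a ring of five atoms.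

Beyond the drawing, everything is judgement. The forecaster reasoned that the new ring should release much energy. It guessed a definite barrier above the separated molecules, and it expected that barrier to stay positive. The forecaster pictured the attack of N5 on C1 as the more advanced interaction. It expected N5-C1 to be the shorter contact at the saddle point, and it expected C4-C7 to stay the longer one. It guessed a value for each length. It concluded that the transition state should be early, since both contacts should stay long and the ring should release much energy.

What has to be known before any of this can be judged? The shape of the path comes first, then the contacts, then the energies. How many stages does the path need? The path has a single stage, and its saddle point carries a single imaginary frequency of 289i cm-1. Which motions make up that mode? C4-C7 makes up 45% of the stretching of the two forming bonds in the imaginary mode, and N5-C1 makes up 55% of the stretching of the two forming bonds in the imaginary mode.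

How long are the two contacts at the saddle point? The optimised structure has C4-C7 at 2.50 Å at the transition state. The forecast of 2.45 Å for C4-C7 proved 0.05 Å too short, which counts as a hit. The nitrogen-carbon contact comes out with N5-C1 at 2.23 Å. The forecast of 2.15 Å for N5-C1 proved 0.08 Å too short, which counts as a hit. For scale, the finished ring has C4-C7 at 1.43 Å at the product end of the path and N5-C1 at 1.35 Å.

A distance alone leaves open how much bond exists at that point, and a measure of bonding has to be defined before it can be trusted: the charges are IAO charges and the bond orders are of Wiberg's kind, in the IAO basis, at B3LYP-D3(BJ)/def2-SVP. The calculation assigns a bond order of 0.15 for C4-C7 at the transition state and a bond order of 0.25 for N5-C1. The bonds already present carry a bond order of 1.42 for N3-N5, a bond order of 2.15 for C4-N3 and a bond order of 2.58 for C7-C1. How far is that along the way to the product? C4-C7 has covered 11% of the way to its product bond order, and N5-C1 has covered 18% of the way to its product bond order. On average the two forming bonds stand at 14% of their change in bond order. On the position of the transition state along the path, the blind forecast that the transition state would be early holds: the transition state is early.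

Which way does charge travel between the partners? The orbitals come before the charges. Partner A has the HOMO of partner A at -5.7 eV at B3LYP-D3(BJ)/def2-SVP and the LUMO of partner A at -0.2 eV at B3LYP-D3(BJ)/def2-SVP. Partner B has the HOMO of partner B at -7.8 eV at B3LYP-D3(BJ)/def2-SVP and the LUMO of partner B at -1.4 eV at B3LYP-D3(BJ)/def2-SVP. The gap from the HOMO of partner B to the LUMO of partner A at B3LYP-D3(BJ)/def2-SVP, 7.6 eV, is larger than the gap from the HOMO of partner A to the LUMO of partner B at B3LYP-D3(BJ)/def2-SVP, 4.3 eV. The charges at the saddle point supply the direct test: partner A has given up 0.16 e of charge at the transition state, and partner B has taken up 0.16 e of charge at the transition state. Can the same be seen on a single atom? The reactant end of the path has N5 with a charge of -0.29 e at the reactant end of the path, and the saddle point has N5 with a charge of -0.21 e at the transition state. Its bonding neighbour on partner B appears as C1 with a charge of -0.14 e at the reactant end of the path, and then as C1 with a charge of -0.16 e at the transition state.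

What does it cost to bring the partners into this geometry? Energies enter the account here, and energies are given in enthalpy at ωB97M-V/def2-TZVP//B3LYP-D3(BJ)/def2-SVP in the gas phase and a barrier is counted from the separated molecules, unless something else is named. The electronic distortion energy of partner A at B3LYP-D3(BJ)/def2-SVP in the gas phase, 8.5 kcal/mol, is larger than that of partner B, 4.7 kcal/mol. Set against that stands an electronic interaction energy of -16.1 kcal/mol between the two distorted partners at the transition state at B3LYP-D3(BJ)/def2-SVP in the gas phase.

How do the two ends of the step compare? The calculation has a reaction energy of -118.7 kcal/mol at ωB97M-V/def2-TZVP//B3LYP-D3(BJ)/def2-SVP in the gas phase, in enthalpy, between the separate, relaxed molecules of the two sides. And how high is the climb between them? The top of the path stands at a barrier of 5.7 kcal/mol at ωB97M-V/def2-TZVP//B3LYP-D3(BJ)/def2-SVP in the gas phase, in enthalpy, above the complex of the two partners. The second zero gives a barrier of 1.3 kcal/mol at ωB97M-V/def2-TZVP//B3LYP-D3(BJ)/def2-SVP in the gas phase, in enthalpy, above the separated molecules. The blind forecast of 11.5 kcal/mol for the barrier in enthalpy above the separated molecules at ωB97M-V/def2-TZVP//B3LYP-D3(BJ)/def2-SVP in the gas phase proved 10.2 kcal/mol too high.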